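`C1CC[C:6](C2CC2)([N+:7](=[O:4])[O-:1])[CH2:9]CC1>>[O:4]=[N:7][OH:1].C1CC[C:6](C2CC2)=[CH:9]CC1`

`COC[C:6]1([N+:7](=[O:4])[O-:1])CCCCC[CH2:9]1>>COC[C:6]1=[CH:9]CCCCC1.[N:7](=[O:4])[OH:1]`

Each of the two reactions drawn here, read from left to right, is a five-centre loss of nitrous acid from a nitroalkane.

The single change between the two structures is the group on C6: the cyclopropyl member carries a cyclopropyl ring there, the methoxymethyl member a methoxymethyl chain. The rest of the two molecules is identical. Each is a cycloheptane with a nitro group on C6, made up of N7, O1 and O4. C6 bears no hydrogen: its four bonds go to two ring carbons, to N7 and to the changed group. The ring neighbour C9 is a methylene carbon, and H9 is one of its two hydrogens. In both reactions, O1 takes H9 from C9: H9-O1 forms, H9-C9 breaks and C6-N7 breaks, while C9-C6 rises to a double bond. The changed group therefore sits directly on a reacting atom, C6, although its own bond to C6 stays in place. In the methoxymethyl member, the ether oxygen stands one carbon away from C6. The products are nitrous acid, built from O4, N7, O1 and H9, and a cycloheptene that keeps the cyclopropyl or methoxymethyl group on C6.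

A barrier means, for both members, the height above the reactant at its lowest located minimum; all barriers here come from one level, B3LYP-D3(BJ)/def2-SVP, in the gas phase; both kinds of energy are computed on one set of geometries, optimised at B3LYP-D3(BJ)/def2-SVP, with the harmonic frequencies from there; no lower barrier is named where the two lie within 1.0 kcal/mol; the zero-point-corrected energy is the electronic energy plus the zero-point energy of the harmonic vibrations.

The barriers in electronic energy are 37.4 kcal/mol for the cyclopropyl member and 44.4 kcal/mol for the methoxymethyl member; the cyclopropyl member's is the lower by 7.0 kcal/mol.

In the zero-point-corrected energy one finds a barrier of 32.1 kcal/mol for the cyclopropyl member and of 39.3 kcal/mol for the methoxymethyl member; the cyclopropyl member's is the lower by 7.2 kcal/mol.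

The cyclopropyl member's barrier moves by -5.3 kcal/mol from electronic energy to the zero-point-corrected energy, the methoxymethyl member's by -5.1 kcal/mol; with its sign, as the methoxymethyl member's barrier less the cyclopropyl member's, the gap reads +7.0 kcal/mol and then +7.2 kcal/mol: a move of 0.2 kcal/mol.

Taking the counted pairs of the class together, 88 pairs of 93 reactions, a single barrier moves by a median of 5.2 kcal/mol, the gap of a pair by a median of 0.2 kcal/mol, signs left aside; eight of ten gaps stay within 0.3 kcal/mol; where the gap is called in electronic energy, in 46 pairs, the order holds in the zero-point-corrected energy in 45, turns in none and is too close to call in 1; this pair is one of those counted.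

When a further pair of the class is taken up, the gap in electronic energy stands for the gap in the zero-point-corrected energy, give or take 0.3 kcal/mol in eight cases of ten; a single barrier is another matter: its median move, 5.2 kcal/mol, is at least twice the gap's, 0.2 kcal/mol; how true the harmonic treatment is lies outside these numbers.

With 0.2 kcal/mol, the move of this pair's gap lies within the allowance of 0.3 kcal/mol; the cyclopropyl member has the lower barrier in electronic energy and in the zero-point-corrected energy alike: the order holds.

How often such an estimate holds was counted on some computed cases of the class; for further cases it may hold less often.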